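Start with the groups on the reacting atoms in `C/[N+:6]([CH2-:10])=[CH:2]/[C:4](C)=[O:7].C[C:8]#[C:9]CO>>C[N:6]1[CH2:10][C:9](CO)=[C:8](C)[C@H:2]1[C:4](C)=[O:7]`. C2 carries an acetyl group and a double bond to N6. N6 also bears a methyl group and the methylene end C10. On the alkyne, C8 carries a methyl group and C9 a hydroxymethyl group. The step drawn here, read from left to right, is a 1,3-dipolar cycloaddition of an azomethine ylide to an alkyne. The bonds C2-C8 and C10-C9 form, and the C2-N6 double bond becomes single. The product is a five-membered ring with one nitrogen in it, and its ring double bond is the old triple bond.

What should the structures alone lead one to expect? The forecaster reasoned that the acetyl group would steady the dipole and take away some of its reactivity. It expected no strong match between the dipole and an alkyne with such plain groups. The forecaster thought that this kind of dipole would still be reactive by nature. It assumed that the small groups on the alkyne would get in the way very little. The forecaster judged these points against each other to reach a figure for the barrier. For the reaction energy, the forecaster reasoned that trading one of the alkyne's pi bonds and the ylide's separated charges for two new carbon-carbon single bonds should be strongly downhill.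

Now to the calculation, where energies are given in electronic energy at ωB97M-V/def2-TZVP//B3LYP-D3(BJ)/def2-SVP in the gas phase and a barrier is counted from the separated molecules, unless something else is named. The step has a 6.7 kcal/mol barrier above the separated molecules, in electronic energy at ωB97M-V/def2-TZVP//B3LYP-D3(BJ)/def2-SVP in the gas phase. The blind forecast of 14.0 kcal/mol for the barrier in electronic energy above the separated molecules at ωB97M-V/def2-TZVP//B3LYP-D3(BJ)/def2-SVP in the gas phase was 7.3 kcal/mol too high.

The two partners also form a complex at the reactant end of the path, and that gives a second place to start the count. The same saddle point has a 17.7 kcal/mol barrier above the complex of the two partners, in electronic energy at ωB97M-V/def2-TZVP//B3LYP-D3(BJ)/def2-SVP in the gas phase. The distance between the two starting points can also be read at the method used for the geometries. Counted from the complex of the two partners the barrier in electronic energy at B3LYP-D3(BJ)/def2-SVP in the gas phase is 14.8 kcal/mol higher than counted from the separated molecules. Keep basis-set superposition in mind: with a double-zeta basis, partners that sit close use each other's basis functions, so the complex and the saddle point both come out a few kcal/mol too low relative to the separated molecules.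

Next comes the choice of method, and level after level on the same structures (the saddle point and the minima on both sides, from B3LYP-D3(BJ)/def2-SVP), the barrier in electronic energy above the separated molecules in the gas phase reads 2.2 kcal/mol at B3LYP-D3(BJ)/def2-SVP, 11.3 kcal/mol at B3LYP/6-31G(d), 5.4 kcal/mol at M06-2X/6-311+G(d,p) and 6.7 kcal/mol at ωB97M-V/def2-TZVP. Taken one at a time, in electronic energy in the gas phase, the change from B3LYP-D3(BJ)/def2-SVP to B3LYP/6-31G(d)//B3LYP-D3(BJ)/def2-SVP raises the barrier, counted from the separated molecules, by 9.1 kcal/mol. Likewise, in electronic energy in the gas phase, the change from B3LYP-D3(BJ)/def2-SVP to M06-2X/6-311+G(d,p)//B3LYP-D3(BJ)/def2-SVP raises the barrier, counted from the separated molecules, by 3.2 kcal/mol.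

Solvent comes last. The barrier, counted from the separated molecules, rises by 2.1 kcal/mol on the way from the gas phase into a conductor-like polarizable continuum model of toluene, at B3LYP-D3(BJ)/def2-SVP, in electronic energy, and the barrier, counted from the separated molecules, rises by 2.7 kcal/mol on the way from the gas phase into the SMD (solvation model based on density) continuum model of toluene, at B3LYP-D3(BJ)/def2-SVP, in electronic energy. With the other solvent, the barrier, counted from the separated molecules, rises by 3.9 kcal/mol on the way from the gas phase into a conductor-like polarizable continuum model of acetonitrile, at B3LYP-D3(BJ)/def2-SVP, in electronic energy, and the barrier, counted from the separated molecules, rises by 4.1 kcal/mol on the way from the gas phase into the SMD (solvation model based on density) continuum model of acetonitrile, at B3LYP-D3(BJ)/def2-SVP, in electronic energy.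

That leaves where the step leads. The path has a reaction energy that comes to -57.4 kcal/mol between the minima at the two ends of the path, in electronic energy at ωB97M-V/def2-TZVP//B3LYP-D3(BJ)/def2-SVP in the gas phase. The geometry method gives a reaction energy that comes to -50.5 kcal/mol between the minima at the two ends of the path, in electronic energy at B3LYP-D3(BJ)/def2-SVP in the gas phase. The full step shows a reaction energy that comes to -71.3 kcal/mol between the separate, relaxed molecules of the two sides, in electronic energy at ωB97M-V/def2-TZVP//B3LYP-D3(BJ)/def2-SVP in the gas phase. The blind forecast of -60.0 kcal/mol for the reaction energy in electronic energy between the separate, relaxed molecules of the two sides at ωB97M-V/def2-TZVP//B3LYP-D3(BJ)/def2-SVP in the gas phase was 11.3 kcal/mol too high.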